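`CC[N+:6](=[CH2:4])[O-:3].COC(=O)OC[C:8]#[CH:7]>>CC[N:6]1[CH2:4][CH:7]=[C:8](COC(=O)OC)[O:3]1`

`CC[N+:6](=[CH2:4])[O-:3].c1cc(C[C:8]#[CH:7])co1>>CC[N:6]1[CH2:4][CH:7]=[C:8](Cc2ccoc2)[O:3]1`

Each of the two reactions drawn here, read from left to right, is a 1,3-dipolar cycloaddition of a nitrone to an alkyne.

The methoxycarbonyloxy member and the 3-furyl member share one nitrone. Its methylene carbon C4 is double-bonded to the cationic nitrogen N6, which also carries an ethyl group and the anionic oxygen O3. They share the reacting part of the alkyne as well: C7 is the terminal carbon, bearing one hydrogen, and C8 is the internal carbon, bearing a methylene link to the rest of the molecule. In each member two bonds form, C4-C7 and O3-C8, and the three nitrone atoms C4, N6 and O3 come to span the two alkyne carbons. C4-N6 drops to a single bond and C7-C8 drops to a double bond. No bond breaks in the drawing. The one change lies beyond the methylene link, which holds a methoxycarbonyloxy group in one member, attached through oxygen, and a 3-furyl group in the other, attached through a ring carbon. The changed group stands on the atom next to C8, a carbon that forms no new bond in either reaction. Each product is a five-membered ring running N6, C4, C7, C8, O3, with the ethyl group on N6 and the methylene link with its group on C8.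

The two barriers have one kind of zero: the separated molecules; two barriers that lie 1.0 kcal/mol or less apart count as too close to call; no structure is optimised anew for the other kind of energy: geometries and harmonic frequencies are those of B3LYP-D3(BJ)/def2-SVP; the barriers are told at B3LYP-D3(BJ)/def2-SVP, in the gas phase, all of them; a free energy here means 298.15 K and an ideal gas at 1 atm for every molecule; the free energy, unlike the electronic energy, counts that two separate molecules give up free motion to reach one saddle point.

For the methoxycarbonyloxy member the barrier in electronic energy is 4.0 kcal/mol, for the 3-furyl member it is 5.8 kcal/mol: the two lie 1.8 kcal/mol apart, and the methoxycarbonyloxy member has the lower barrier.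

The methoxycarbonyloxy member comes to a barrier of 18.3 kcal/mol in free energy, the 3-furyl member to one of 20.1 kcal/mol; between the two lies a gap of 1.8 kcal/mol, the methoxycarbonyloxy member being the lower.

Going from electronic energy to free energy, the barrier of the methoxycarbonyloxy member moves by +14.3 kcal/mol, that of the 3-furyl member by +14.3 kcal/mol; the gap, the 3-furyl member's barrier less the methoxycarbonyloxy member's, stays at +1.8 kcal/mol: no move, to the tenth.

Among 264 counted pairs that 272 reactions of the class form, a barrier's move has a median size of 13.4 kcal/mol, a gap's move one of 0.5 kcal/mol, and eight of ten gaps move by no more than 0.9 kcal/mol; where the gap is called in electronic energy, in 181 pairs, the order holds in free energy in 162, turns in none and is too close to call in 19; this pair is among those counted.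

For a further pair of this class, the gap in free energy is usually found within 0.9 kcal/mol of the gap in electronic energy; a single barrier is another matter: its median move, 13.4 kcal/mol, is at least twice the gap's, 0.5 kcal/mol; what is counted is how the change of the kind of energy carries through a pair, not the error of the harmonic treatment.

The gap of this pair moves by 0.0 kcal/mol, which lies within the 0.9 kcal/mol of eight in ten; and the order stands: the lower barrier is the methoxycarbonyloxy member's in electronic energy and in free energy.

How often such an estimate holds was counted on some computed cases of the class; for further cases it may hold less often.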